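`Fc1ccc([C:9]#[N+:1][CH-:3][C:6]2=[C:7]([CH3:4])CCC2)cc1`

The bonds to be made and broken, H4-C9 and H4-C4, stand in `Fc1ccc([C:9]#[N+:1][CH-:3][C:6]2=[C:7]([CH3:4])CCC2)cc1>>Fc1ccc(/[CH:9]=[N:1]/[CH:3]=[C:6]2/CCC[C:7]2=[CH2:4])cc1`.

As drawn, from left to right, this step is a [1,6] shift of hydrogen from a methyl group, cis to the dipole on the far carbon of the vinyl group, to the nitrile carbon of a C-vinyl nitrile ylide, giving a 2-azatriene.

What does the reactant carry at its reacting atoms? N1 bears a formal positive charge and C3 a formal negative charge. N1 is triple-bonded to C9, and C9 carries a benzene ring with a fluorine para to it. C3 bears one hydrogen and is joined to C6. C6 is doubly bonded to C7, and these two carbons belong to a five-membered carbocycle closed by three methylene groups. C7 also carries the methyl group C4, and H4 is one of the three hydrogens of that methyl group.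

Where does the hydrogen end up? H4 passes from C4 to C9. In the product, C9 bears the former H4, the aryl ring and N1, and C4 is a methylene end with two hydrogens. The link between N1 and C9, triple in the reactant, is double in the product.

What happens along the chain between those two carbons? The product carries no formal charges. C4-C7 rises to a double bond. C6-C3 rises to a double bond, and C3 keeps its one hydrogen. C7-C6 drops to a single bond.

As its zero a barrier has the reactant at its lowest located minimum; every barrier here is an electronic energy at B3LYP-D3(BJ)/def2-SVP; every structure stays as optimised in the gas phase; a solvent model changes the energy alone. From the gas phase to a conductor-like polarizable continuum model of acetonitrile this step's barrier goes from 14.7 kcal/mol to 15.8 kcal/mol, and the shift is +1.1 kcal/mol. Across the 166 steps counted in this class, the shifts centre on a median of +1.2 kcal/mol, with eight of ten inside +0.8 kcal/mol to +1.5 kcal/mol; this step, itself counted, lies within that span. If a further step of this class is in question, the barrier in the conductor-like model of acetonitrile is estimated as the one in the gas phase plus 1.2 kcal/mol; the margin on that is 0.4 kcal/mol, the span's greatest distance from the median; the margin tells how well the one medium's barrier can stand in for the other's, nothing on the continuum model's accuracy. This step's barrier by the rule is 14.7 kcal/mol plus 1.2 kcal/mol, which is 15.9 kcal/mol; computed in the conductor-like model of acetonitrile, the barrier is 15.8 kcal/mol; the two lie 0.1 kcal/mol apart, inside the margin; had nothing been added, 1.1 kcal/mol would lie between the two.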